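One of the two molecules is `CC/[N:8]=[C:3](\C)[O:9][C:5](=O)c1ccc([N+](=O)[O-])cc1`. An ethyl group sits on N8, a methyl group sits on C3, and O9 links C3 to the acyl carbon C5. On C5 stands a 4-nitrophenyl ring, with the nitro group para to C5. The other molecule is `CC/[N:8]=[C:3](\C)[O:9][C:5](=O)COC(C)=O`. Around N8, C3 and O9 it is drawn alike, and C5 carries an acetoxymethyl chain, in which a methylene carbon joins C5 to the acetoxy oxygen.

Which bonds have to change? The drawn reaction of the 4-nitrophenyl member is `CC/[N:8]=[C:3](\C)[O:9][C:5](=O)c1ccc([N+](=O)[O-])cc1>>CC[N:8]([C:3](C)=[O:9])[C:5](=O)c1ccc([N+](=O)[O-])cc1`, and that of the acetoxymethyl member is `CC/[N:8]=[C:3](\C)[O:9][C:5](=O)COC(C)=O>>CC[N:8]([C:3](C)=[O:9])[C:5](=O)COC(C)=O`. In both, N8-C5 forms and O9-C5 breaks. C3-O9 rises to a double bond, and C3-N8 drops to a single bond. The varied group therefore sits directly on C5, the atom at which one bond forms and another breaks.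

What should this change do to the barrier? The forecaster reasoned that the nitro-substituted ring would draw electrons strongly from C5 and leave it more open to attack by N8. It thought that conjugation of the ring with the carbonyl would stabilise the starting ester and work the other way. The acetoxymethyl chain was thought to withdraw only through one saturated carbon, and it should have no such conjugation to lose. The forecaster judged that the activation by the ring would outweigh that conjugation. It expected the 4-nitrophenyl member to have the lower barrier, and it expected a definite gap between the two members.

Energies are given in electronic energy at ωB97M-V/def2-TZVP//B3LYP-D3(BJ)/def2-SVP in the gas phase and a barrier is counted from the reactant at its lowest located minimum, unless something else is named. On the order of the two barriers, the blind forecast that the 4-nitrophenyl member would have the lower barrier does not hold: the barrier in electronic energy above the reactant at its lowest located minimum at ωB97M-V/def2-TZVP//B3LYP-D3(BJ)/def2-SVP in the gas phase for the 4-nitrophenyl member, 20.5 kcal/mol, is higher than that for the acetoxymethyl member, 18.3 kcal/mol. The blind forecast of 3.0 kcal/mol for the gap by which the 4-nitrophenyl member would lie below the other, both barriers taken in electronic energy above the reactant at its lowest located minimum at ωB97M-V/def2-TZVP//B3LYP-D3(BJ)/def2-SVP in the gas phase, came out 5.2 kcal/mol too large. In the calculation, the barrier in electronic energy above the reactant at its lowest located minimum at ωB97M-V/def2-TZVP//B3LYP-D3(BJ)/def2-SVP in the gas phase of the 4-nitrophenyl member lies 2.2 kcal/mol above that of the acetoxymethyl member.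

What do the two transition states look like at C5? For the bonds at this atom, by bond order is meant the Wiberg bond order in the IAO basis, at B3LYP-D3(BJ)/def2-SVP. The transition state is central in both members. Taking the two bonds at C5 member by member, at the transition state of the 4-nitrophenyl member, O9-C5 and N8-C5 are about equally far along, and at the transition state of the acetoxymethyl member, O9-C5 and N8-C5 are about equally far along. Set side by side, the two members are about the same in the mean share of their change in bond order that the two forming and breaking bonds have made, the share of its change in bond order that N8-C5 has made, the share of its change in bond order that O9-C5 has made and the synchronicity, all at the transition state.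

Where does the step end? The calculation closes each path at its drawn product, and the reaction energy in electronic energy between the reactant and the product, each at its lowest located minimum at ωB97M-V/def2-TZVP//B3LYP-D3(BJ)/def2-SVP in the gas phase for the 4-nitrophenyl member, -13.3 kcal/mol, is higher than that for the acetoxymethyl member, -18.0 kcal/mol.

One question is left: how the two barriers stand at the level that gave the geometries. In that calculation, the barrier in electronic energy above the reactant at its lowest located minimum at B3LYP-D3(BJ)/def2-SVP in the gas phase for the acetoxymethyl member, 15.9 kcal/mol, is lower than that for the 4-nitrophenyl member, 19.6 kcal/mol.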